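The problem as it is set: take `C/[CH:6]=[CH:1]\C.C[C:3](N)=[O:4]>>C[C@@:3]1(N)[O:4][C@@H:1](C)[C@H:6]1C`, the closure of an alkene and an amide carbonyl group to an oxetane. How high is the barrier, and where does the transition state stand between the two sides? For the convention, the level is B3LYP-D3/TZVP in the gas phase and the energies are given in electronic energy, unless something else is named; a barrier is counted from the separate reactants, each as the data set optimised it on its own. The saddle point and the energies, at B3LYP-D3/TZVP, come from the RGD1 data set, which assigned the saddle point to this reaction with a trained classifier and reports no path followed from it at a DFT level; ours, on the data set's geometries, are the bond orders and charges, at B3LYP-D3(BJ)/def2-SVP.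

I begin with the structures. The alkene is `C/[CH:6]=[CH:1]\C`, with a methyl group on each of C1 and C6. The amide is `C[C:3](N)=[O:4]`, where C3 carries a methyl group, an amino group and the double bond to O4. The product `C[C@@H]1O[C@@](C)(N)[C@@H]1C` is one molecule with a ring of four atoms.

Which bonds change? I compare reactants and product. C3-C6 forms. O4-C1 forms. C1-C6 drops to a single bond. C3-O4 drops to a single bond. Two new bonds, two double bonds given up. The reacting atoms make a ring of four at the saddle point. That much I commit to.

Now the height. The forecaster reasoned that two double bonds adding face to face in the ground state would be an electronically disfavoured closure. It reasoned that the amino group should feed electron density into the carbonyl group, so that C3 would be a weaker electrophile and the carbon-oxygen double bond would be harder to open. The forecaster argued that the loss of amide conjugation should raise the cost further. The barrier was expected to lie above that of a favoured pericyclic step.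

For this case the calculation gives a barrier in electronic energy at B3LYP-D3/TZVP in the gas phase (above the separate reactants, each as the data set optimised it on its own) that comes to 62.6 kcal/mol. On the height: the blind forecast of 52.0 kcal/mol for the barrier in electronic energy at B3LYP-D3/TZVP in the gas phase (above the separate reactants, each as the data set optimised it on its own) came out 10.6 kcal/mol too low.

I want the other side of the hill too. The calculation gives a reaction energy of 12.0 kcal/mol in electronic energy at B3LYP-D3/TZVP in the gas phase (between the molecules of the two sides, each as the data set optimised it on its own). For the way back it gives a reverse barrier of 50.6 kcal/mol in electronic energy at B3LYP-D3/TZVP in the gas phase (above the product as the data set optimised it on its own).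

Next, the geometry of the two forming bonds. The forecaster expected the carbon-carbon bond to be the tighter contact. It reasoned that C3 would be the electrophilic and polarisable site for C6 to approach. The forecaster thought the oxygen would keep its double-bond character with C3 until late, so that the oxygen-carbon contact should stay the longer of the two.

The saddle point of the calculation has C3-C6 at 2.08 Å and O4-C1 at 1.94 Å at the transition state. On the carbon-carbon contact: the forecast of 2.02 Å for C3-C6 came out 0.06 Å too short, which counts as a hit. On the oxygen-carbon contact: the forecast of 2.30 Å for O4-C1 came out 0.36 Å too long.

Lengths of unlike bonds tell me little by themselves. I turn to bond orders. A word on what they mean here: charges are IAO charges and bond orders are Wiberg bond orders in the IAO basis, at B3LYP-D3(BJ)/def2-SVP on the data set's geometries. On the two forming bonds: the bond order of C3-C6 at the transition state, 0.39, and that of O4-C1, 0.37, are about the same. On how far each has come: C3-C6 stands at 41% of its change in bond order at the transition state, and O4-C1 stands at 39% of its change in bond order. The two former double bonds show a bond order of 1.23 for C1-C6 and a bond order of 1.14 for C3-O4.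

How is the charge spread over the four ring atoms? The carbonyl pair carries a charge of 0.46 e on C3 and a charge of -0.61 e on O4. The alkene pair carries a charge of -0.32 e on C6 and a charge of 0.11 e on C1.

What remains is the position of the transition state. As an average, the two forming bonds have made 40% of their change in bond order on average. On the position itself: the saddle point is central.

The answer: a barrier of 62.6 kcal/mol in electronic energy at B3LYP-D3/TZVP in the gas phase (above the separate reactants, each as the data set optimised it on its own); a central transition state.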